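The 4-bromophenyl member: `C[N+:4]([B-:1](F)(F)[CH2:3][C:6](c1ccc(Br)cc1)=[CH2:9])=[CH2:2]>>C[N:4]([B:1](F)F)[CH2:2][CH2:9][C:6](c1ccc(Br)cc1)=[CH2:3]`. The 3-cyanophenyl member: `C[N+:4]([B-:1](F)(F)[CH2:3][C:6](c1cccc(C#N)c1)=[CH2:9])=[CH2:2]>>C[N:4]([B:1](F)F)[CH2:2][CH2:9][C:6](c1cccc(C#N)c1)=[CH2:3]`.

The pair shown is made of two reactions of a single class: each time, from left to right as drawn, a transfer of the allyl group from boron to the imine carbon within the adduct of an allylborane with an imine, over a ring of six, giving an aminoborane.

Same in both members: the labelled skeleton and every bond change on it; they part at one group, the aryl group on C6. On the left-hand side of each reaction stands a single molecule with formal charges: N4 is positive, B1 is negative, and the two atoms are bonded to each other. N4 carries a methyl group and a double bond to the methylene C2. B1 carries two fluorines and the methylene C3. C3 is bonded to C6, and C6 is double-bonded to the terminal methylene C9. On the right-hand side stands again a single molecule, with no formal charges. The C9-C2 bond is new there, and a two-carbon chain now links N4 to C6. The C3-B1 bond is gone, which leaves B1 with its two fluorines and N4. C6-C3 rises to a double bond, C9-C6 drops to a single bond, and N4-C2 drops to a single bond.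

The changed group sits directly on C6, an atom whose bonds change, on both sides of each reaction. In the 4-bromophenyl member the bromine stands para to the ring carbon bonded to C6; in the 3-cyanophenyl member the cyano group stands meta to that carbon. Both substituents are further off, out on the ring.

Which member has the lower, that is the more negative, reaction energy is said only for differences above 1.0 kcal/mol; both reaction energies are defined alike: the difference between the reactant and the product, each at its lowest located minimum, with the left-hand side subtracted; the reaction energies compared are electronic ones, for the gas phase; the structures of reactants and products were optimised once, at B3LYP-D3(BJ)/def2-SVP, and both levels use them.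

Taken at B3LYP-D3(BJ)/def2-SVP, the reaction energy is -24.4 kcal/mol in the 4-bromophenyl member's case and -24.0 kcal/mol in the 3-cyanophenyl member's; neither is named as the lower, since 0.4 kcal/mol is too close to call.

The 4-bromophenyl member's reaction energy at ωB97M-V/def2-TZVP amounts to -25.1 kcal/mol, the 3-cyanophenyl member's to -23.8 kcal/mol: a difference of 1.3 kcal/mol, and the 4-bromophenyl member lies lower.

The difference, the 3-cyanophenyl member's reaction energy less the 4-bromophenyl member's, is what a formal exchange would cost or give: the 3-cyanophenyl member's reaction forwards together with the 4-bromophenyl member's backwards.

Between B3LYP-D3(BJ)/def2-SVP and ωB97M-V/def2-TZVP the shifts in reaction energy are -0.7 kcal/mol for the 4-bromophenyl member, +0.2 kcal/mol for the 3-cyanophenyl member; the difference reads +0.4 kcal/mol at B3LYP-D3(BJ)/def2-SVP and +1.3 kcal/mol at ωB97M-V/def2-TZVP and so changes by 0.9 kcal/mol.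

In this class, where 182 pairs of 134 reactions are counted, a reaction energy shifts by 0.6 kcal/mol in the median, a difference by 0.6 kcal/mol (sizes only); eight in ten differences change by 1.0 kcal/mol at most; for the 102 pairs that can be ranked at B3LYP-D3(BJ)/def2-SVP, the ranking at ωB97M-V/def2-TZVP is the same in 89, reversed in none and too close to call in 13; this pair is one of the pairs counted for the class.

In the case of one more pair from this class, the difference at ωB97M-V/def2-TZVP can be put equal to the one at B3LYP-D3(BJ)/def2-SVP, a rule that is off by 1.0 kcal/mol or less eight times out of ten; the lower member stays the lower in 89 of 102 pairs that can be ranked; in this class one reaction energy alone shifts no more than a difference changes: 0.6 kcal/mol against 0.6 kcal/mol in the median; agreement between the two settings is counted; the accuracy of either level is a separate matter.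

In this pair the difference changes by 0.9 kcal/mol, within the rule's 1.0 kcal/mol; and a ranking is possible at ωB97M-V/def2-TZVP (the 4-bromophenyl member lower) but not at B3LYP-D3(BJ)/def2-SVP.

How often such an estimate holds was counted on some computed cases of the class; for further cases it may hold less often.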